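Student: If a paper quotes one barrier for this cycloaddition, how far does that number differ when the level is changed?

Tutor: Start with the structures as drawn. The diene `[CH2:3]=[CH:1][C:8](=[CH2:5])F` carries a fluorine on C8, an inner carbon of the chain; C8 is joined to the methylene end C5 and to C1, and C1 is joined to the other methylene end, C3. The partner `O=C1[CH:7]=[CH:2]C(=O)C(F)=C1` is a six-membered ring with two carbonyl groups. It has two ring double bonds: one bears a fluorine, the other is C7-C2, and each of C7 and C2 bears a hydrogen and stands next to a carbonyl carbon. The product `O=C1C=C(F)C(=O)[C@@H:2]2[CH2:5][C:8](F)=[CH:1][CH2:3][C@H:7]12` tells which double bond reacts. C3-C7 forms and C5-C2 forms. C3-C1 drops to a single bond, C8-C5 drops to a single bond, and C7-C2 drops to a single bond, while C1-C8 rises to a double bond that keeps the fluorine on C8. At the saddle point the reacting atoms form a ring of six atoms, and the approach is exo.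

The saddle point and the minima on both sides were optimised at B3LYP-D3(BJ)/def2-SVP; every other level is a single point on those geometries. Two things are open. What does each change of level do to the barrier? And how high is the barrier at each level?

A convention comes before any energy: energies are given in electronic energy at B3LYP-D3(BJ)/def2-SVP in the gas phase, unless something else is named, and a barrier is counted from the separated molecules.

Take the shifts in turn, beginning with the levels that keep the name of the geometry's own. In the calculation, going from B3LYP-D3(BJ)/def2-SVP to B3LYP/6-31G(d)//B3LYP-D3(BJ)/def2-SVP, in electronic energy in the gas phase, raises the barrier, counted from the separated molecules, by 9.7 kcal/mol. Next, going from B3LYP-D3(BJ)/def2-SVP to B3LYP-D3(BJ)/def2-TZVP//B3LYP-D3(BJ)/def2-SVP, in electronic energy in the gas phase, raises the barrier, counted from the separated molecules, by 3.0 kcal/mol. Then come the two levels with other names. Here going from B3LYP-D3(BJ)/def2-SVP to PBE0-D3(BJ)/def2-SVP//B3LYP-D3(BJ)/def2-SVP, in electronic energy in the gas phase, lowers the barrier, counted from the separated molecules, by 2.0 kcal/mol. Finally, going from B3LYP-D3(BJ)/def2-SVP to ωB97X-D/def2-SVP//B3LYP-D3(BJ)/def2-SVP, in electronic energy in the gas phase, raises the barrier, counted from the separated molecules, by 4.1 kcal/mol.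

Now the barriers themselves, in the same order of levels: with the saddle point and the minima on both sides kept as optimised at B3LYP-D3(BJ)/def2-SVP, the barrier in electronic energy above the separated molecules in the gas phase comes to 10.9 kcal/mol at B3LYP-D3(BJ)/def2-SVP, 20.6 kcal/mol at B3LYP/6-31G(d), 13.9 kcal/mol at B3LYP-D3(BJ)/def2-TZVP, 8.9 kcal/mol at PBE0-D3(BJ)/def2-SVP and 15.0 kcal/mol at ωB97X-D/def2-SVP.

The product side is a separate question: how much energy separates the two sides at the geometry's own level? The computed answer is a reaction energy in electronic energy between the separate, relaxed molecules of the two sides at B3LYP-D3(BJ)/def2-SVP in the gas phase that comes to -43.4 kcal/mol.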